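Which bonds have to be made and broken in `CO[Si](OC)(OC)[C:9](=[CH2:2])[CH2:5][S@:7](C)=[O:4]>>CO[Si](OC)(OC)[C:9]([CH2:2][O:4][S:7]C)=[CH2:5]`?

C2-O4 has to be made and C5-S7 has to be broken. The step drawn here, read from left to right, is a [2,3]-sigmatropic rearrangement of an allylic sulfoxide or selenoxide (the Mislow-Evans type).

On the left stands the allylic sulfoxide `[CH2:2]=[C:9]([CH2:5][S@:7](C)=[O:4])[Si](OC)(OC)OC`. Its sulfur, S7, carries a methyl group, the oxygen O4 and the methylene carbon C5, and the drawing gives S7 a defined configuration. C5 is joined to C9, which carries a silicon atom with three methoxy groups and has a double bond to the terminal methylene carbon C2. On the right stands a sulfenate ester, `[CH2:5]=[C:9]([CH2:2][O:4][S:7]C)[Si](OC)(OC)OC`, in which the chain runs from the methyl group on S7 through O4 to C2 and on to C9, while C5 is the terminal methylene carbon. No configuration is drawn at S7 on this side. C2-C9 drops to a single bond, C9-C5 rises to a double bond, and S7-O4 drops to a single bond. The five atoms C2, C9, C5, S7 and O4 form the ring of the transition state.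

The geometries come from B3LYP-D3(BJ)/def2-SVP and stay the same at both levels; the comparison is of electronic energies in the gas phase; each reaction energy is taken between the reactant and the product, each at its lowest located minimum. This step's reaction energy reads -8.2 kcal/mol at B3LYP-D3(BJ)/def2-SVP and 3.5 kcal/mol at B3LYP-D3(BJ)/def2-TZVP: a shift of +11.7 kcal/mol; so the reaction energy changes sign with the level. Within the class, over 191 counted steps, shifts run from +6.4 kcal/mol to +13.1 kcal/mol in eight cases of ten, with a median of +11.6 kcal/mol; this step, one of those counted, lies inside that span. As to a further step of the class, the class's rule gives that step's reaction energy at B3LYP-D3(BJ)/def2-TZVP as the one at B3LYP-D3(BJ)/def2-SVP plus 11.6 kcal/mol, usually to within 5.2 kcal/mol, as far as that span reaches from the median; such a margin covers the move from one level to the other and says nothing of the error left at the second. Applied to this step, the rule turns -8.2 kcal/mol into 3.4 kcal/mol (plus 11.6 kcal/mol); the value computed at B3LYP-D3(BJ)/def2-TZVP is 3.5 kcal/mol, 0.1 kcal/mol away, inside the margin; if the 11.6 kcal/mol is left out, the gap comes to 11.7 kcal/mol.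

How often such an estimate holds was counted on some computed cases of the class; for further cases it may hold less often.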